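`CC[C:4]#[N+:6][O-:9].CN(C)C(=O)[C:8]#[N:7]`

I start with what sits where. The ethyl group is on C4, the carbon of the nitrile oxide. C4 is triple-bonded to N6, which carries the formal plus charge, and N6 holds O9, which carries the formal minus charge. On the other partner, the dimethylamide carbonyl sits directly on C8, the cyano carbon, and N7 is the cyano nitrogen at the end of the chain, with nothing else on it.

The reaction as drawn is `CC[C:4]#[N+:6][O-:9].CN(C)C(=O)[C:8]#[N:7]>>CC[c:4]1[n:6][o:9][c:8](C(=O)N(C)C)[n:7]1`. As drawn, from left to right, this step is a 1,3-dipolar cycloaddition of a nitrile oxide to a cyano group. Two new bonds form, C4-N7 and O9-C8. These close a ring of five atoms, C4, N6, O9, C8 and N7, with the ethyl group on C4 and the dimethylamide carbonyl on C8.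

Before planning around this step, I want three answers. How high is the barrier? How much energy separates the two sides? And how far do those numbers differ from level to level?

The saddle point and the minima on both sides were optimised at B3LYP-D3(BJ)/def2-SVP, and each other level here is a single point on those structures. Unless something else is named, barriers are counted from the separated molecules and given in electronic energy, in the gas phase, at B3LYP-D3(BJ)/def2-SVP. For this cycloaddition, the calculation arrives at a 7.5 kcal/mol barrier at B3LYP-D3(BJ)/def2-SVP in the gas phase, in electronic energy, above the separated molecules. Between starting materials and ring stands a -54.7 kcal/mol reaction energy at B3LYP-D3(BJ)/def2-SVP in the gas phase, in electronic energy, between the separate, relaxed molecules of the two sides.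

What happens at B3LYP-D3(BJ)/6-31G(d)? This single point gives a 6.4 kcal/mol barrier at B3LYP-D3(BJ)/6-31G(d)//B3LYP-D3(BJ)/def2-SVP in the gas phase, in electronic energy, above the separated molecules. For the whole step it has a -56.8 kcal/mol reaction energy at B3LYP-D3(BJ)/6-31G(d)//B3LYP-D3(BJ)/def2-SVP in the gas phase, in electronic energy, between the separate, relaxed molecules of the two sides. In electronic energy in the gas phase, the change from B3LYP-D3(BJ)/def2-SVP to B3LYP-D3(BJ)/6-31G(d)//B3LYP-D3(BJ)/def2-SVP lowers the barrier, counted from the separated molecules, by 1.1 kcal/mol.

Now for M06-2X/6-31G(d), on the same structures. Here the step has an 11.1 kcal/mol barrier at M06-2X/6-31G(d)//B3LYP-D3(BJ)/def2-SVP in the gas phase, in electronic energy, above the separated molecules. The two sides stand apart by a -61.5 kcal/mol reaction energy at M06-2X/6-31G(d)//B3LYP-D3(BJ)/def2-SVP in the gas phase, in electronic energy, between the separate, relaxed molecules of the two sides. In electronic energy in the gas phase, the change from B3LYP-D3(BJ)/def2-SVP to M06-2X/6-31G(d)//B3LYP-D3(BJ)/def2-SVP raises the barrier, counted from the separated molecules, by 3.6 kcal/mol.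

That leaves M06-2X/def2-TZVP. The saddle point here comes out with a 14.1 kcal/mol barrier at M06-2X/def2-TZVP//B3LYP-D3(BJ)/def2-SVP in the gas phase, in electronic energy, above the separated molecules. For the ring as a whole, the calculation has a -54.3 kcal/mol reaction energy at M06-2X/def2-TZVP//B3LYP-D3(BJ)/def2-SVP in the gas phase, in electronic energy, between the separate, relaxed molecules of the two sides. In electronic energy in the gas phase, the change from B3LYP-D3(BJ)/def2-SVP to M06-2X/def2-TZVP//B3LYP-D3(BJ)/def2-SVP raises the barrier, counted from the separated molecules, by 6.6 kcal/mol.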